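Notes on one step. What the forecaster could see: the structures, the bonds that change, the level, the medium and what was asked. What it could not see: any number from the calculation.

The step as drawn: `N(C(c1nc2[c:1]([O-:6])cccc2cc1)=O)c1ccc(cc1)C.[CH3:5][Cl:2]>>c12c([c:1](ccc2)[O:6][CH3:5])nc(C(=O)Nc2ccc(cc2)C)cc1.[Cl-:2]`

The change drawn is a displacement of halide from an alkyl halide by an aryloxide.

In the substrate O6 sits on C1 of the fused ring system and bears the negative charge, and in the chloromethane C5 carries Cl2. In the product O6 is bonded to both C1 and C5, and Cl2 is chloride. So O6-C5 forms and C5-Cl2 breaks.

The forecaster pictured O6 attacking C5 from the side opposite Cl2. It argued that the charge on the anion should spread into the ring system. It reasoned that this should raise the saddle point compared with a simpler aryloxide. The forecaster judged that the electronic saddle point should lie above the separated partners. It reasoned that joining two molecules into one should add a free-energy cost on top. The forecaster expected C5-Cl2 at the saddle point to be stretched beyond its normal length, short of the value in a symmetric chloride exchange. O6-C5 should be longer there than a finished ether bond.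

Now the height of the step. The energies and structures stem from a neural network potential, OrbMol v2. The scale is gas-phase free energy (298 K, 1 atm, low modes treated after Grimme), from the separated molecules, unless noted. This step has a barrier of 19.1 kcal/mol. The blind forecast of 15.0 kcal/mol for the barrier ended up 4.1 kcal/mol too low. For the whole step the calculation gives a reaction energy of 7.5 kcal/mol, between the separate, relaxed molecules of both sides. One starting conformer stands behind the barrier.

Now the geometry. GFN2-xTB yielded charges and Wiberg bond orders. Take the bond that breaks. In the reactant the chloromethane shows C5-Cl2 measuring 1.81 Å at the path's reactant end; the saddle point shows C5-Cl2 at 2.24 Å in the transition state. The forecast of 2.17 Å for C5-Cl2 ended up 0.07 Å too short. The same bond carries a C5-Cl2 bond order of 0.50.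

Around the oxygen, the transition state has a C1-O6 bond order of 1.35. The substrate has given up charge at the saddle point, and the chloromethane has taken up charge at the saddle point.

Last, the bond that forms. The ether in the product has O6-C5 of length 1.44 Å at the product end of the path. At the transition state the forming bond shows an O6-C5 bond order of 0.37 at the saddle and an O6-C5 distance of 1.98 Å at the transition state. The guess of 1.97 Å for O6-C5 lay 0.01 Å too short. The potential was built to copy ωB97M-V with def2-TZVPD. The uphill reaction energy belongs to the gas phase, where nothing solvates the small halide ion; in a polar solvent such an alkylation as a rule runs downhill.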